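The ring of atoms in which the bonds change has to be found in `CC(=O)[CH:3]=[N+:7]=[N-:9].COC(OC)/[CH:6]=[CH:2]/C>>COC(OC)[C@H:6]1[C@@H:3](C(C)=O)[N:7]=[N:9][C@@H:2]1C`: at the saddle point the reacting atoms C3, N7, N9, C2 and C6 form a ring of five atoms.

As drawn, from left to right, this step is a 1,3-dipolar cycloaddition of a diazo compound to an alkene.

Before any energy, what does the drawing settle? C3 carries the acetyl group and is joined to N7, and N7 is joined to the end nitrogen N9. C6 and C2 are the two carbons of the alkene; C6 carries the carbon with the two methoxy groups, and C2 carries a methyl group. Two bonds form, C3-C6 and N9-C2. C3-N7 drops to a single bond, and so does C6-C2.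

On which structures do the numbers rest? The saddle point and the minima on both sides were optimised at B3LYP-D3(BJ)/def2-SVP, and each further level is a single point on those structures. The setting, unless another is named: electronic energy, B3LYP-D3(BJ)/def2-SVP, the gas phase, with a barrier measured from the separated molecules.

How high is the saddle point at the level that located it? The calculation finds a barrier that comes to 12.2 kcal/mol in electronic energy above the separated molecules at B3LYP-D3(BJ)/def2-SVP in the gas phase. For the two ends of the step there is a -29.5 kcal/mol reaction energy in electronic energy between the separate, relaxed molecules of the two sides at B3LYP-D3(BJ)/def2-SVP in the gas phase.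

A sceptic asks next what belongs to that level alone. What comes of changing the basis set at B3LYP-D3(BJ)/def2-TZVP? Here the step has a barrier that comes to 17.1 kcal/mol in electronic energy above the separated molecules at B3LYP-D3(BJ)/def2-TZVP//B3LYP-D3(BJ)/def2-SVP in the gas phase. Its two ends stand at a -22.7 kcal/mol reaction energy in electronic energy between the separate, relaxed molecules of the two sides at B3LYP-D3(BJ)/def2-TZVP//B3LYP-D3(BJ)/def2-SVP in the gas phase. Set against B3LYP-D3(BJ)/def2-SVP, B3LYP-D3(BJ)/def2-TZVP//B3LYP-D3(BJ)/def2-SVP raises the barrier, counted from the separated molecules, by 4.9 kcal/mol; both barriers are in electronic energy in the gas phase.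

What of B3LYP/6-31G(d), with its own name and its own basis set? This single point brings a barrier that comes to 22.5 kcal/mol in electronic energy above the separated molecules at B3LYP/6-31G(d)//B3LYP-D3(BJ)/def2-SVP in the gas phase. For the ends it brings a -21.9 kcal/mol reaction energy in electronic energy between the separate, relaxed molecules of the two sides at B3LYP/6-31G(d)//B3LYP-D3(BJ)/def2-SVP in the gas phase. Set against B3LYP-D3(BJ)/def2-SVP, B3LYP/6-31G(d)//B3LYP-D3(BJ)/def2-SVP raises the barrier, counted from the separated molecules, by 10.3 kcal/mol; both barriers are in electronic energy in the gas phase.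

Now a different functional, beginning with PBE0-D3(BJ)/def2-SVP. What has to be known is the same pair of numbers. The step has a barrier that comes to 12.2 kcal/mol in electronic energy above the separated molecules at PBE0-D3(BJ)/def2-SVP//B3LYP-D3(BJ)/def2-SVP in the gas phase, and its ends have a -37.3 kcal/mol reaction energy in electronic energy between the separate, relaxed molecules of the two sides at PBE0-D3(BJ)/def2-SVP//B3LYP-D3(BJ)/def2-SVP in the gas phase. Set against B3LYP-D3(BJ)/def2-SVP, PBE0-D3(BJ)/def2-SVP//B3LYP-D3(BJ)/def2-SVP moves the barrier, counted from the separated molecules, by 0.0 kcal/mol: the two values count as about the same; both barriers are in electronic energy in the gas phase.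

And PBE0-D3(BJ)/def2-TZVP? The saddle point stands at a barrier that comes to 16.2 kcal/mol in electronic energy above the separated molecules at PBE0-D3(BJ)/def2-TZVP//B3LYP-D3(BJ)/def2-SVP in the gas phase. The ends show a -32.3 kcal/mol reaction energy in electronic energy between the separate, relaxed molecules of the two sides at PBE0-D3(BJ)/def2-TZVP//B3LYP-D3(BJ)/def2-SVP in the gas phase. Set against B3LYP-D3(BJ)/def2-SVP, PBE0-D3(BJ)/def2-TZVP//B3LYP-D3(BJ)/def2-SVP raises the barrier, counted from the separated molecules, by 4.0 kcal/mol; both barriers are in electronic energy in the gas phase.

One level remains to be asked, ωB97X-D/def2-TZVP. The calculation has a barrier that comes to 20.3 kcal/mol in electronic energy above the separated molecules at ωB97X-D/def2-TZVP//B3LYP-D3(BJ)/def2-SVP in the gas phase. For the ends there stands a -31.1 kcal/mol reaction energy in electronic energy between the separate, relaxed molecules of the two sides at ωB97X-D/def2-TZVP//B3LYP-D3(BJ)/def2-SVP in the gas phase. Set against B3LYP-D3(BJ)/def2-SVP, ωB97X-D/def2-TZVP//B3LYP-D3(BJ)/def2-SVP raises the barrier, counted from the separated molecules, by 8.1 kcal/mol; both barriers are in electronic energy in the gas phase.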